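`C[C:8]1=[CH:1][C:9](=O)[C@H:7]1OC(F)(F)F`

Which bonds have to be made and broken among C7, C8, C1 and C9 in `C[C:8]1=[CH:1][C:9](=O)[C@H:7]1OC(F)(F)F>>C/[C:8]([CH:1]=[C:9]=O)=[CH:7]\OC(F)(F)F`?

As drawn, from left to right, this step is an electrocyclic ring opening of a cyclobutenone to a vinylketene.

One bond is lost outright: C9-C7 breaks. No bond forms between atoms that are apart in the reactant. The other changes are changes of order along the chain of atoms that remains: C9-C1 rises to a double bond, C8-C7 rises to a double bond, and C1-C8 drops to a single bond.

What does the reactant hold at these atoms? Its four-membered ring runs from C8 through C1, C9 and C7 and back to C8. C8 and C1 carry the double bond of the ring. C8 bears a methyl group and C1 one hydrogen. C9 is the carbonyl carbon, with its oxygen outside the ring. C7 is the one saturated ring atom: it bears one hydrogen and the oxygen of a trifluoromethoxy group, and it is a stereocentre with a defined configuration as drawn.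

Where do the groups stand relative to the bond that breaks? The trifluoromethoxy group stands on C7, one end of C9-C7, and the methyl group stands on C8, the ring neighbour of that end. The carbonyl oxygen stands on the other end, C9.

What is new in the product? The ring has opened to a chain, and C7 is a stereocentre no longer. C9 now bears two double bonds, one to C1 and one to its oxygen: this is the ketene unit. The alkene between C8 and C7 carries the methyl group and the trifluoromethoxy group, and C1 joins it to the ketene unit.

Both barriers count from the reactant at its lowest located minimum, at B3LYP-D3(BJ)/def2-SVP in the gas phase, with geometries and harmonic frequencies of that level; in this class one molecule passes through the saddle point. Added here is the change in zero-point energy, the energy that a molecule's vibrations keep even at absolute zero. 22.7 kcal/mol in electronic energy, 20.9 kcal/mol with zero-point energy: a correction of -1.8 kcal/mol. 606 reactions of the class are counted: their median correction is -1.7 kcal/mol, and four of five run from -1.9 kcal/mol to -1.5 kcal/mol. For a further reaction of the class: its electronic barrier less 1.7 kcal/mol, margin 0.2 kcal/mol: enough in at least four of five counted reactions. For this reaction the median correction gives 21.0 kcal/mol, the computed barrier 20.9 kcal/mol: a gap of 0.1 kcal/mol, inside the margin.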